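What does the step `COC(=O)c1ccc([C:3](=[O:9])[N:8](C)[SiH3:5])cc1>>COC(=O)c1ccc(/[C:3]([O:9][SiH3:5])=[N:8]\C)cc1` do at its reacting atoms, and what margin belongs to a further step of its class? Si5-O9 has to be made and Si5-N8 has to be broken. As drawn, from left to right, this step is a 1,3-shift of a silyl group from nitrogen to oxygen. The reactant is a benzene ring with two groups para to each other: a methyl ester group on one ring carbon and, on the opposite ring carbon, the amide carbon C3. C3 carries a double bond to O9 and a single bond to N8. O9 has C3 as its one neighbour. N8 has three neighbours: C3, the carbon of a methyl group and Si5, a silicon that bears three hydrogens. In the reactant the reacting atoms run as a chain, from O9 to C3 to N8 to Si5, and the two ends of that chain are not bonded to each other. The product is a silyl imidate, an isomer of the reactant, and neither side has a formal charge. Its chain of reacting atoms runs from N8 to C3 to O9 to Si5. O9 has two neighbours, C3 and Si5, and Si5 has O9 as the partner of its three hydrogens. N8 has two neighbours, C3 and the methyl carbon. N8-C3 rises to a double bond. C3-O9 drops to a single bond. Electronic energies in the gas phase are used throughout; by reaction energy is meant the difference between the reactant and the product, each at its lowest located minimum; only the level of the energy changes: the geometries are those of B3LYP-D3(BJ)/def2-SVP. At B3LYP/def2-SVP this step's reaction energy is 3.6 kcal/mol; at B3LYP-D3(BJ)/def2-SVP it is 4.7 kcal/mol, a shift of +1.1 kcal/mol. In this class, with 198 steps counted, the same change of level shifts the reaction energy by +1.9 kcal/mol in the median, by +1.0 kcal/mol to +3.6 kcal/mol in eight of ten; among those counted, this step lies inside that span. For a further step in this class, the estimate of the reaction energy at B3LYP-D3(BJ)/def2-SVP is the value at B3LYP/def2-SVP plus 1.9 kcal/mol, give or take 1.7 kcal/mol, as far as that span reaches from the median; the margin is on the shift between the two levels alone, not on how accurate either level is. Applied to this step, the rule turns 3.6 kcal/mol into 5.5 kcal/mol (plus 1.9 kcal/mol), where B3LYP-D3(BJ)/def2-SVP gives 4.7 kcal/mol; the difference, 0.8 kcal/mol, is inside the margin.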